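On seeing `C(c1ccccc1)N1[C@@H]2CCC[C@@H]([C@H]2NC(=O)C1=O)[NH2+:1][C@@:9]([O-:10])(Oc1ccccc1)OC(C)(C)C.[O:5]=[c:3]1[nH:8]cccc1>>c1(ccccc1)CN1C(=O)C(N[C@@H]2[C@H](CCC[C@H]21)[NH:1][C@:9](Oc1ccccc1)([OH:10])OC(C)(C)C)=O.[OH:5][c:3]1[n:8]cccc1`, the forecaster reasoned that charge separation across one carbon would be very costly in the gas phase. In kind, the step is a proton relay through 2-pyridone which converts a zwitterionic tetrahedral adduct into the neutral form. As drawn, the substrate bears its positive charge on N1 and its negative charge on O10, and both atoms are bonded to C9. The pyridone carries H8 on N8, and its carbonyl oxygen O5 sits on C3. Two bonds form, O10-H8 and H1-O5, and two break, N1-H1 and N8-H8.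

The forecaster judged that neutralising the two charges should release a great deal of energy. It expected that release to pay for the small cost of tautomerising the pyridone. The forecaster inferred that the charged reactant would be a shallow minimum, and it expected the barrier to be very small. The forecaster argued that the naked oxyanion O10 should be by far the strongest base present. It expected the transfer of H8 from N8 to O10 to be the further advanced of the two, and it pictured N8-H8 strongly stretched at the saddle point. The forecaster reasoned that O5 should become strongly basic only as N8 lost its proton. It expected N1-H1 to be moderately stretched at the saddle point as a result.

The source of both energies and geometries is OrbMol v2, a neural network potential. Barriers start from the path's first minimum, in gas-phase electronic energy; at the reactant end the molecules lie together as a single complex. For this step the computation finds a barrier of 5.1 kcal/mol. The blind guess of 3.0 kcal/mol for the barrier lay 2.1 kcal/mol too low. Beside the barrier stands a reaction energy of -2.5 kcal/mol from start to end of the path, with the products still together as one complex. The start is one located arrangement of the partners, in one conformer, which need not be the lowest.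

The geometry comes next, beginning with the two bonds that form. The optimised structures give O10-H8 at 1.38 Å at the saddle and O10-H8 measuring 1.00 Å at the path's end. The other new bond shows H1-O5 measuring 1.18 Å at the saddle and H1-O5 measuring 0.99 Å at the end of the path. O10-H8 at the transition state, 1.38 Å, is longer than H1-O5, 1.18 Å. The Wiberg bond orders stem from GFN2-xTB. On that scale the saddle point has a bond order of 0.26 for O10-H8 in the transition structure and a bond order of 0.48 for H1-O5. The carbon-oxygen bonds at O10 and O5 show a bond order of 1.20 for C9-O10 and a bond order of 1.31 for O5-C3.

The two bonds that break remain. On the pyridone side the saddle point has a bond order of 0.62 for N8-H8. The calculation places N8-H8 measuring 1.04 Å at the start of the path, and the saddle point has N8-H8 at 1.13 Å in the transition structure. The forecast of 1.28 Å for N8-H8 proved 0.15 Å too long. On the substrate side the saddle point shows a bond order of 0.38 for N1-H1. The optimised structures have an N1-H1 distance of 1.05 Å at the path's start, against N1-H1 measuring 1.34 Å in the transition structure. The guess of 1.13 Å for N1-H1 turned out 0.21 Å too short. The expectation that the transfer of H8 would be the further advanced did not hold, as the transfer of H1 leads at the saddle point. The potential mimics ωB97M-V with def2-TZVPD. One shift fitted to DFT on steps of this kind lowered the energy of the saddle point by three tenths of a kcal/mol. Zero-point energy is missing from the electronic energies, and a hydrogen moves in this step.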